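`C[CH2:3][CH2:1][NH:2][NH2:5]`

The ring to keep in view has five atoms, C1, N2, N5, H5 and C3, and it is the ring of the reacting atoms at the saddle point of this step: `C[CH2:3][CH2:1][NH:2][NH2:5]>>[H]/[N:5]=[NH+:2]\[CH2-:1].C[CH3:3]`. The bonds that change in this step: a carbon-hydrogen bond forms, a carbon-carbon bond breaks, a hydrogen-nitrogen bond breaks and a nitrogen-nitrogen single bond becomes a double bond; the members of its class, steps that start from one molecule, drawn from a public data set and recomputed here, share this pattern. Of a structure only the changing bonds, and which of them have an atom in common, decide on membership; 10 non-hydrogen atoms is the largest member's size.

Note to self, start with the reactant. It is propylhydrazine, a neutral open chain with one hydrazine unit on the end of a straight three-carbon piece. Walking in from the carbon end: a terminal methyl group, then C3, then C1. C3 is the middle methylene of the chain, bonded to the methyl group, to C1 and to two hydrogens. C1 is the methylene carbon attached to N2. N2 is the inner nitrogen and carries C1, one hydrogen and N5. N5 is the terminal nitrogen with two hydrogens, and H5 is one of those two.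

Now the changes. N5-H5 breaks and C3-H5 forms, which hands H5 from nitrogen to carbon. C1-C3 breaks in the same step, and the chain comes apart between its two methylene carbons. N2-N5 rises to a double bond. One molecule becomes two. C3, with the former H5 as its new hydrogen, is now a methyl carbon, and the product it belongs to is ethane. The other product is a neutral fragment of three non-hydrogen atoms drawn with separated formal charges: N2 bears the plus charge, N5 has one hydrogen, and C1 is a methylene end with the minus charge.

Measured from the minimum at the reactant end of the path, the two barriers share one level, B3LYP-D3(BJ)/def2-SVP, which also gave geometries and harmonic frequencies; the gas counts as ideal, 1 atm, 298.15 K; in this class one molecule passes through the saddle point. The Gibbs free energy of activation is the electronic barrier plus the changes in zero-point energy and thermal enthalpy, plus the entropy term, which is minus the temperature times the change in entropy. The electronic barrier of this step, 69.2 kcal/mol, becomes 64.1 kcal/mol in free energy: the correction amounts to -5.1 kcal/mol. The entropy term alone comes to -0.3 kcal/mol: a single molecule keeps its translation and nearly all its rotation on the way to the saddle point. Counted over 51 of the class's steps, the correction has a median of -5.5 kcal/mol; the middle four fifths reach from -6.5 kcal/mol to -4.6 kcal/mol; the step told here lies inside that range. With only the electronic barrier of a further step in hand: take off 5.5 kcal/mol, keep 1.0 kcal/mol as margin; at least four of five counted steps lay inside. Here: 69.2 kcal/mol less 5.5 kcal/mol leaves 63.7 kcal/mol, against 64.1 kcal/mol computed: 0.4 kcal/mol apart, inside the margin. B3LYP-D3(BJ)/def2-SVP puts this step's electronic barrier too low: on the same geometries ωB97M-V/def2-TZVP gives 76.4 kcal/mol.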